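The question is which bonds change in `c1ccc([C:5]([CH:2]=[C:4]=[O:6])=[O:8])cc1.CS[C:10]#[CH:1]>>CS[c:10]1[c:4](=[O:6])[cH:2][c:5](-c2ccccc2)[o:8][cH:1]1`, and how high the barrier of this step stands in each setting of the calculation.

In `[O:6]=[C:4]=[CH:2][C:5](=[O:8])c1ccccc1`, C5 carries the phenyl group and the carbonyl oxygen O8. Its third neighbour is C2, a carbon with one hydrogen. C2 is double-bonded to C4, the central carbon of the ketene unit, and C4 is double-bonded to O6. Read along the chain, O8, C5, C2 and C4 form a row of four atoms, with the benzoyl oxygen at one end and the ketene carbon at the other.

In `[CH:1]#[C:10]SC`, the methylsulfanyl group sits on C10, one end of the triple bond, and C1, the other end, carries one hydrogen. The alkyne thus offers two adjacent carbons to the two ends of that row of four.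

The labels settle the orientation: the benzoyl oxygen O8 meets C1, the carbon with the hydrogen, and the ketene carbon C4 meets C10, the carbon with the sulfur. Two bonds form in the same step, and none breaks.

The product `CS[c:10]1[cH:1][o:8][c:5](-c2ccccc2)[cH:2][c:4]1=[O:6]` has a six-membered ring made up of O8, C1, C10, C4, C2 and C5, with one oxygen in the ring. The phenyl group stays on C5, next to the ring oxygen O8. The methylsulfanyl group stays on C10, next to C4, and C4 keeps O6 as its carbonyl oxygen. C1 and C2 each keep their one hydrogen. The phenyl ring and the methyl group on sulfur take no part in the change as drawn.

Each number in a solvent rests on single points at the gas-phase geometries, in electronic energy at B3LYP-D3(BJ)/def2-SVP, and is set against the gas phase; the barrier is counted from the complex of the two partners; up to 0.5 kcal/mol counts as about the same. The calculation finds a barrier of 20.4 kcal/mol in the gas phase. With the conductor-like model, acetonitrile raises the barrier by 1.9 kcal/mol; toluene raises it by 1.0 kcal/mol. With SMD, acetonitrile raises the barrier by 1.4 kcal/mol; toluene raises it by 0.3 kcal/mol: the second counts as about the same as in the gas phase. The two continuum models part most for toluene: SMD gives a barrier 0.7 kcal/mol lower than the conductor-like model. The charges are IAO charges. The labelled atoms are C1 and C10 of the triple bond, C2, C4 and O6 of the ketene unit, and C5 and O8 of the benzoyl carbonyl group: O8-C1 forms, C4-C10 forms, C5-C2 rises to a double bond, O8-C5 drops to a single bond, C2-C4 drops to a single bond, C1-C10 drops to a double bond, and O6-C4 is drawn double on both sides. Signs aside, the labelled atoms bear 0.18 e less charge at the transition state than at the reactant end of the path. Of every 100 steps computed alike whose labelled atoms bear over 0.10 e less charge, signs aside, at the transition state, acetonitrile in the conductor-like model lowers the barrier in 31, leaves it about the same in 35 and raises it in 34: this step is one of the 34 with the higher barrier; in SMD acetonitrile raises this step's barrier.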